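A: Start with the groups in `CC(=O)OC[N+:2]([BH-:9](C)C)=[C:3](C)C>>CC(=O)OC[N:2]([B:9](C)C)[CH:3](C)C`. B9 carries two methyl groups and H9, along with the formal negative charge. N2 carries B9, an acetoxymethyl group and the formal positive charge, and it is double-bonded to C3. C3 carries two methyl groups.

B: And across the arrow, which bonds change?

A: H9-C3 forms and B9-H9 breaks, and C3-N2 drops to a single bond. B9 ends up with its two methyl groups and N2, and C3 ends up with the former H9.

B: What do we call the step, and what exactly is being treated?

A: As drawn, from left to right, this step is a hydride shift from boron to carbon in the Lewis adduct of a borane and an imine. The step starts from the Lewis adduct of the borane and the imine, and the B-N bond stays; the saddle point and the path are computed here for that adduct alone, in the gas phase.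

B: Then what is open? How high is the saddle point that carries H9 across, and does one number describe it? Which kind of energy do we quote, and from which zero?

A: Take the convention for the count: unless the sentence names something else, read every energy as electronic energy at ωB97M-V/def2-TZVP on geometries from B3LYP-D3(BJ)/def2-SVP in the gas phase and every barrier as measured from the reactant at its lowest located minimum. On that footing, the calculation finds a barrier that comes to 22.1 kcal/mol above the reactant at its lowest located minimum, in electronic energy at ωB97M-V/def2-TZVP//B3LYP-D3(BJ)/def2-SVP in the gas phase.

B: That is the bare electronic energy. What comes next, and what is zero-point energy?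

A: Zero-point energy is the vibrational energy that a molecule keeps even in its lowest vibrational state. With this term included, the step has a barrier that comes to 20.6 kcal/mol above the reactant at its lowest located minimum, in electronic energy with zero-point energy at ωB97M-V/def2-TZVP//B3LYP-D3(BJ)/def2-SVP in the gas phase.

B: And with enthalpy?

A: The same saddle point then shows a barrier that comes to 20.3 kcal/mol above the reactant at its lowest located minimum, in enthalpy at ωB97M-V/def2-TZVP//B3LYP-D3(BJ)/def2-SVP in the gas phase.

B: Free energy?

A: For the harmonic treatment, the step has a barrier that comes to 21.4 kcal/mol above the reactant at its lowest located minimum, in free energy (harmonic, 1 atm) at ωB97M-V/def2-TZVP//B3LYP-D3(BJ)/def2-SVP in the gas phase.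

B: What about the low modes?

A: Treating them separately gives a barrier that comes to 21.0 kcal/mol above the reactant at its lowest located minimum, in free energy (low modes after Grimme, 1 atm) at ωB97M-V/def2-TZVP//B3LYP-D3(BJ)/def2-SVP in the gas phase.

B: And the standard state?

A: The harmonic treatment now gives a barrier that comes to 21.4 kcal/mol above the reactant at its lowest located minimum, in free energy (harmonic, 1 M) at ωB97M-V/def2-TZVP//B3LYP-D3(BJ)/def2-SVP in the gas phase. The low-mode treatment gives a barrier that comes to 21.0 kcal/mol above the reactant at its lowest located minimum, in free energy (low modes after Grimme, 1 M) at ωB97M-V/def2-TZVP//B3LYP-D3(BJ)/def2-SVP in the gas phase.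

B: From where else can the count begin?

A: The path supplies a starting point of its own, which yields a barrier that comes to 22.1 kcal/mol above the minimum at the reactant end of the path, in electronic energy at ωB97M-V/def2-TZVP//B3LYP-D3(BJ)/def2-SVP in the gas phase.

B: Where does the step lead?

A: The calculation has a -32.1 kcal/mol reaction energy between the minima at the two ends of the path, in electronic energy at B3LYP-D3(BJ)/def2-SVP in the gas phase. It also has a -32.0 kcal/mol reaction energy between the minima at the two ends of the path, in electronic energy at ωB97M-V/def2-TZVP//B3LYP-D3(BJ)/def2-SVP in the gas phase.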